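I begin with what the forecaster could see. It saw the structures, the bonds that change, the level and the medium. It saw no number of the calculation. The reaction is `C=C[N:5]=[N+:1]=[N-:3].c1cc(C[C:6]#[CH:2])co1>>C=C[n:5]1[n:1][n:3][cH:2][c:6]1Cc1ccoc1`. I read that line atom by atom, the same way. As drawn, from left to right, this step is a 1,3-dipolar cycloaddition of an azide to an alkyne. Partner A is `C=C[N:5]=[N+:1]=[N-:3]`, which bears N1, N3 and N5, and partner B is `[CH:2]#[C:6]Cc1ccoc1`, which bears C2 and C6.

I walk along partner A. N5 carries the vinyl group and is joined to N1, and N1 is joined to N3. N1 has the formal positive charge. N3 has the formal negative one. Now partner B. C2 is the terminal carbon of the triple bond and carries a hydrogen. C6 is the internal carbon, and it carries a methylene group that leads to the furan ring. The drawn product tells me what must happen. Two bonds form, and I name them. N5-C6 forms. N3-C2 forms. The product has a five-membered ring made of three nitrogens in a row and two carbons. The vinyl group on N5 and the methylene group on C6 end up on neighbouring ring atoms. No atom is added or lost.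

Now I retell the forecast. The forecaster reasoned that both partners would have to distort toward the ring before the bonding paid off. It expected the vinyl group to make N5 less nucleophilic. It thought the neighbouring substituents would raise the barrier a little. The vinyl group on the azide should add a little more. The forecaster argued that N5-C6 would lag and stay the longer forming bond. It expected N3 to reach toward the terminal C2, and that bond should be further advanced and shorter. The forecaster pictured a central transition state midway between the complex and the finished ring.

Now I turn to the calculation and commit to one question at a time. What does the step cost, and what does it pay? Here the level is ωB97M-V/def2-TZVP//B3LYP-D3(BJ)/def2-SVP in the gas phase, energies are told in electronic energy and a barrier is measured from the complex of the two partners, save where something else is named. I take the overall balance to start with. Across the whole step the calculation has a -67.5 kcal/mol reaction energy between the minima at the two ends of the path, in electronic energy at ωB97M-V/def2-TZVP//B3LYP-D3(BJ)/def2-SVP in the gas phase. What shape does the path take? The path runs in one stage. Next I split the barrier from the separated molecules into its parts. The 19.2 kcal/mol of electronic energy to distort partner A, the 7.8 kcal/mol of electronic energy to distort partner B and the electronic interaction energy of -14.6 kcal/mol between them add up to the barrier of 12.4 kcal/mol in electronic energy above the separated molecules at B3LYP-D3(BJ)/def2-SVP in the gas phase. Now the climb from the complex. The calculation gives a barrier of 24.3 kcal/mol above the complex of the two partners, in electronic energy at ωB97M-V/def2-TZVP//B3LYP-D3(BJ)/def2-SVP in the gas phase. The blind forecast of 27.0 kcal/mol for the barrier in electronic energy above the complex of the two partners at ωB97M-V/def2-TZVP//B3LYP-D3(BJ)/def2-SVP in the gas phase turned out 2.7 kcal/mol too high.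

I go to the saddle point itself and take the two forming bonds one by one. The optimised structure has N5-C6 at 2.25 Å at the transition state. The forecast of 2.32 Å for N5-C6 turned out 0.07 Å too long, which counts as a hit. On the other forming bond I read N3-C2 at 2.12 Å. The forecast of 2.17 Å for N3-C2 turned out 0.05 Å too long, which counts as a hit. For scale I look at the finished ring. There I find N5-C6 at 1.37 Å at the product end of the path and N3-C2 at 1.36 Å.

I leave the lengths now. By bond order is meant the Wiberg bond order in the IAO basis, by charge the IAO charge, at B3LYP-D3(BJ)/def2-SVP. Charge comes next. Partner A has taken up 0.06 e of charge at the transition state, and partner B has given up 0.06 e of charge at the transition state. Then the bonds. The forming pair shows a bond order of 0.24 for N5-C6 at the transition state and a bond order of 0.33 for N3-C2. Inside the partners I read a bond order of 2.10 for N1-N3 and a bond order of 2.53 for C6-C2. One question remains. How far have the forming bonds come? N5-C6 stands at 20% of its change in bond order, and N3-C2 stands at 25% of its change in bond order. On average the two forming bonds stand at 22% of their change in bond order. The blind forecast that the transition state would be central does not hold: this is an early transition state.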